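`Cl[C:5](=[CH2:1])/[CH:8]=[CH:6]\[CH3:2]`

Bonds to track: H2-C1 forms and H2-C2 breaks, which means one hydrogen leaves the methyl carbon C2 and ends up on the methylene carbon C1. The whole labelled reaction is `Cl[C:5](=[CH2:1])/[CH:8]=[CH:6]\[CH3:2]>>Cl/[C:5]([CH3:1])=[CH:8]/[CH:6]=[CH2:2]`.

Reading the skeleton: the chain runs C1, C5, C8, C6, C2, and the chlorine stays on C5 throughout. In the reactant `[CH2:1]=[C:5](Cl)/[CH:8]=[CH:6]\[CH3:2]` the double bonds are drawn at C5-C1 and C6-C8. In the product `[CH2:2]=[CH:6]/[CH:8]=[C:5](\[CH3:1])Cl` they are drawn at C8-C5 and C2-C6. Bond by bond: C5-C1 drops to a single bond. C6-C8 drops to a single bond. C8-C5 rises to a double bond. C2-C6 rises to a double bond. What was the methyl end is now a methylene end, and the old methylene end is now a methyl group sitting on the chlorine-bearing carbon. Six bonds change in this step, two of them to hydrogen and four along the carbon chain.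

Note to self on how the energies are built. The saddle point and the minima on both sides were optimised once only. Every other level is a single point on those same structures. Convention for everything below: the level is B3LYP-D3(BJ)/def2-SVP in the gas phase and the energies are given in electronic energy, unless something else is named; a barrier is counted from the reactant at its lowest located minimum.

Three questions are open at this point. How high is the barrier at the geometry's own level? What do the other three levels make of the same saddle point? By how much does each of them move the number, and which way?

Barriers, going through the levels by name: on the geometries optimised at B3LYP-D3(BJ)/def2-SVP, the saddle point's and those of the minima on both sides, the barrier in electronic energy above the reactant at its lowest located minimum in the gas phase comes to 33.1 kcal/mol at B3LYP-D3(BJ)/def2-SVP, 33.9 kcal/mol at B3LYP/def2-SVP, 35.1 kcal/mol at M06-2X/6-311+G(d,p) and 35.6 kcal/mol at ωB97M-V/def2-TZVP.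

Reaction energies next, same order of levels. For the geometry's own level the calculation gives a reaction energy in electronic energy between the separate, relaxed molecules of the two sides at B3LYP-D3(BJ)/def2-SVP in the gas phase that comes to -4.1 kcal/mol. The next level in line gives a reaction energy in electronic energy between the separate, relaxed molecules of the two sides at B3LYP/def2-SVP//B3LYP-D3(BJ)/def2-SVP in the gas phase that comes to -4.5 kcal/mol. Then comes a reaction energy in electronic energy between the separate, relaxed molecules of the two sides at M06-2X/6-311+G(d,p)//B3LYP-D3(BJ)/def2-SVP in the gas phase that comes to -4.9 kcal/mol. The fourth entry is a reaction energy in electronic energy between the separate, relaxed molecules of the two sides at ωB97M-V/def2-TZVP//B3LYP-D3(BJ)/def2-SVP in the gas phase that comes to -4.8 kcal/mol.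

Now the shifts in the barrier, each one taken against the geometry's own level. To start, set against B3LYP-D3(BJ)/def2-SVP, B3LYP/def2-SVP//B3LYP-D3(BJ)/def2-SVP moves the barrier, counted from the reactant at its lowest located minimum, by 0.7 kcal/mol, which counts as about the same, both in electronic energy in the gas phase. Next in the list, set against B3LYP-D3(BJ)/def2-SVP, M06-2X/6-311+G(d,p)//B3LYP-D3(BJ)/def2-SVP raises the barrier, counted from the reactant at its lowest located minimum, by 2.0 kcal/mol, both in electronic energy in the gas phase. To finish the list, set against B3LYP-D3(BJ)/def2-SVP, ωB97M-V/def2-TZVP//B3LYP-D3(BJ)/def2-SVP raises the barrier, counted from the reactant at its lowest located minimum, by 2.5 kcal/mol, both in electronic energy in the gas phase.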